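Student: Which bonds have to be made and broken in `[CH:8]#[N+:3][NH-:1].C[N:4]=[CH2:5]>>C[N:4]1[CH:8]=[N:3][NH:1][CH2:5]1`?

Tutor: The bonds to make are C8-N4 and N1-C5; what has to go is one bond of the C8-N3 triple bond and one bond of the N4-C5 double bond. As drawn, from left to right, this step is a 1,3-dipolar cycloaddition of a nitrile imine to an imine. Take the nitrile imine, a chain of three heavy atoms. C8 carries one hydrogen and is triple-bonded to N3, which bears the formal positive charge, and N3 is joined to N1, which bears one hydrogen and the formal negative charge. The imine has a methyl group on N4 and a methylene end at C5. The product is a five-membered ring of C8, N3, N1, C5 and N4, with both formal charges gone. C8-N3 is the double bond of that ring, and N4-C5 drops to a single bond. N4 now carries three carbons: its methyl group, C5 and C8. The geometries come from B3LYP-D3(BJ)/def2-SVP and stay the same at both levels; by reaction energy is meant the difference between the separate, relaxed molecules of the two sides; electronic energies in the gas phase are used throughout. This step's reaction energy reads -61.9 kcal/mol at M06-2X/def2-TZVP and -63.8 kcal/mol at ωB97M-V/def2-TZVP; the shift is -1.9 kcal/mol. Among the 49 steps counted for this class, the median shift is -2.6 kcal/mol and eight of ten fall between -3.2 kcal/mol and -1.9 kcal/mol; among those counted, this step lies at the upper end of that span. Given a further step of the class, take 2.6 kcal/mol off the value at M06-2X/def2-TZVP, and the result estimates that step's reaction energy at ωB97M-V/def2-TZVP, give or take 0.7 kcal/mol, that span's farthest reach from its median; the margin tells how well the one level can stand in for the other in this class, not how accurate either is. Applied to this step, the rule turns -61.9 kcal/mol into -64.5 kcal/mol (less 2.6 kcal/mol); the value computed at ωB97M-V/def2-TZVP is -63.8 kcal/mol; the two values lie 0.7 kcal/mol apart, inside the margin.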